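I start with the rings. A benzene ring carries a fused lactam ring, and a single bond joins it to a second benzene ring that holds the acrylic acid chain. Here is the molecule: `C(=C\c1[cH:6][c:4]([c:2](cc1)[O:7]C(F)(F)F)-[c:9]1[cH:8]c2NC(CC(c2c[c:3]1[CH3:5])(C)C)=O)/C(=O)O`. I read the moving part off it: C9-C4, with C9 in the lactam-fused ring and C4 in the acid-bearing ring. No bond forms or breaks: this is the passage of two joined aromatic rings through one plane. I want numbers for this path. Both geometries and energies were obtained with a neural network potential, OrbMol v2. Now I label the corners. Next to the axis, C3 bears a methyl group, C8 bears a hydrogen, C2 bears an ether oxygen and C6 bears a hydrogen. In the flat form C3 lines up with C6, and C8 with C2. I keep to that passage alone. The passage with C3 facing C2 was not computed.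

The forecaster, given only the drawing and the motion, took this as the easier passage, with the methyl squeezing past H6, O7 squeezing past H8, and the bulky groups never meeting. It judged the methyl against H6 the harder contact, because a wide methyl cannot get out of the way and forces bending at C3, C9 and C4. O7 seemed small at its contact, its trifluoromethyl group sitting out of the ring plane at little cost, and the mild strain between O7 and H8 was thought to be partly offset by a weak attraction to that hydrogen. Overlap between the rings in the flat form was expected to help a little, and the acrylic acid and lactam were judged too remote to matter. The forecaster therefore put the barrier a bit below that of a biaryl with methyls on both inner corners. It pictured the starting minimum as strongly twisted but short of perpendicular, as is usual for biaryls with a single ortho group on each ring.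

Now the calculation. The scale is gas-phase electronic energy, from the starting minimum, if nothing else is said. I read a 14.0 kcal/mol barrier in electronic energy. One initial conformer underlies the barrier. On the barrier in electronic energy the forecaster gave 7.5 kcal/mol, which is 6.5 kcal/mol too low. What does heat add? I get a free energy barrier of 16.2 kcal/mol at 298 K (Grimme's treatment of low modes). Can I tell the start from the finish? End minus start is 0.3 kcal/mol in electronic energy, too little to call one the lower. In free energy at 298 K, end minus start is 0.5 kcal/mol. How far does the axis turn? The twist about C9-C4 reads 2° at the top, against about 70° at the outset and about 60° at the finish. The guess for the twist at the start, 62°, lay about 8° too narrow. Where does the passage pinch? At the top, where C3 meets C6, H5···H6 is down to 1.89 Å. At the top, where C8 meets C2, H8···O7 is down to 1.99 Å. Does the joining bond give way? C9-C4 is 1.49 Å at the outset, 1.51 Å at the top and 1.49 Å at the finish. And the angle at C9? The angle C8-C9-C4 is 118° at the outset, 119° at the top and 119° at the finish. One last note on where these energies come from. The potential was trained to match ωB97M-V with def2-TZVPD.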